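In the step `CS[C:8](=[S:5])[O:2][CH2:6][CH2:7]OC(C)C>>CS[C:8]([SH:5])=[O:2].CC(C)O[CH:7]=[CH2:6]`, one bond has to be made and two have to be broken: H7-S5 forms, while H7-C7 and C6-O2 break. As drawn, from left to right, this step is a Chugaev elimination.

The reactant, `CS[C:8](=[S:5])[O:2][CH2:6][CH2:7]OC(C)C`, is a xanthate. Its central carbon, C8, carries three groups as drawn: the thione sulfur S5, the ester oxygen O2 and a methylsulfanyl group. O2 links C8 to C6, a methylene carbon, and C6 is bonded in turn to C7. C7 is a second methylene carbon; it bears the hydrogen H7, one further hydrogen and an isopropoxy group, whose oxygen is attached directly to C7. The atoms that change their bonding lie along one chain of the reactant: H7 on C7, C7 on C6, C6 on O2, O2 on C8, C8 on S5. S5 carries no further substituent as drawn. The new bond runs from that sulfur to H7, at the other end of the chain. At the transition state the reacting atoms H7, S5, C8, O2, C6 and C7 form a ring of six atoms.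

Three further bonds change their order as drawn. C7-C6 rises to a double bond. O2-C8 rises to a double bond. C8-S5 drops to a single bond.

One molecule gives two, and every atom of the reactant reappears in one of them. The first product, `CS[C:8](=[O:2])[SH:5]`, has the methylsulfanyl group on C8, with O2 as a carbonyl oxygen bonded to C8 alone and S5 as a thiol sulfur carrying the former H7. The second product, `[CH2:6]=[CH:7]OC(C)C`, is isopropyl vinyl ether: C6 is its terminal methylene end, and C7 bears the isopropoxy group and one hydrogen. The substituents at the reacting atoms are therefore the same on both sides of the arrow: the methylsulfanyl group stays on C8, the isopropoxy group stays on C7, and the two hydrogens on C6 stay there as well.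

How far a bond has come means the share that it has made of its change in Wiberg bond order between the path's two ends; energies are electronic, at B3LYP-D3(BJ)/def2-SVP, in the gas phase, counted from the minimum at the reactant end of the path. This step's barrier is 41.2 kcal/mol and its reaction energy -1.3 kcal/mol. The saddle point in numbers: H7-S5 1.87 Å (bond order 0.27), H7-C7 1.22 Å (bond order 0.61) and C6-O2 2.02 Å (bond order 0.36). At the saddle point the three forming and breaking bonds have come 42% of their way on the mean; its class, 110 steps computed alike, has a median of 46%, with eight of ten from 41% to 50%: this step lies at the lower edge of that span, within a point of its end. Up to a reaction energy of +5.0 kcal/mol, their median, these steps make up the less uphill half, with saddle points at a median of 44%; the other half at 47%: in this class the bonds have come less far at the saddle points of the less uphill steps; this step is of the less uphill half. Three classes, computed alike and ordered by their median reaction energies, each with that median and, behind it, the median of how far the bonds have come at its saddle points: a 1,3-dipolar cycloaddition of a nitrone to an alkyne, 229 steps: -43.2 kcal/mol, 31%; a [2,3]-sigmatropic rearrangement of an allylic sulfoxide or selenoxide (the Mislow-Evans type), 96 steps: -10.2 kcal/mol, 45%; this step's class, 110 steps: +5.0 kcal/mol, 46%. On a next step of this step's class allow for 5 points to either side of the class's median: eight of ten or more of its steps lie within that; less far the less uphill that next step is. At the more reliable ωB97M-V/def2-TZVP the median reaction energy for the [2,3]-sigmatropic rearrangement of an allylic sulfoxide or selenoxide would be about -1 kcal/mol in place of -10.2 kcal/mol. In solution an allylic sulfoxide is as a rule more stable than its sulfenate, so that rearrangement usually runs slightly uphill.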